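The reactant `C=[CH:6]/[N+:9]([O-:2])=C\N` carries three groups on its central nitrogen N9. One is the oxide oxygen O2, drawn with a negative formal charge against the positive one on N9. Another is a vinyl group, attached through its inner carbon C6. The remaining one is a doubly bonded carbon that bears an amino group. O2 and C6 are thus both neighbours of N9 and have no bond to each other.

What has to happen on the way to `C=CO/N=C/N`? The labelled reaction is `C=[CH:6]/[N+:9](=C\N)[O-:2]>>C=[CH:6][O:2]/[N:9]=C/N`. C6-N9 breaks and C6-O2 forms, so the vinyl group passes from nitrogen to the adjacent oxygen. The formal charges are gone in the product, and the vinyl group is then held through oxygen, while the carbon-nitrogen double bond and its amino group stay as drawn.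

Where do the geometries come from? The saddle point and the minima on both sides of it were optimised at B3LYP-D3(BJ)/def2-SVP in the gas phase. Every other level named below is a single point on those structures.

How are the energies counted? Throughout, barriers are counted from the minimum at the reactant end of the path; unless something else is named they are given in electronic energy, in the gas phase, at B3LYP-D3(BJ)/def2-SVP.

Two things are open. How high is the climb for this migration, and how far does its value differ between the geometry's own level and the other levels?

What does leaving out the dispersion term do, with the basis set kept? In the calculation, going from B3LYP-D3(BJ)/def2-SVP to B3LYP/def2-SVP//B3LYP-D3(BJ)/def2-SVP, in electronic energy in the gas phase, moves the barrier, counted from the minimum at the reactant end of the path, by 0.9 kcal/mol, which counts as about the same.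

What does the change to the other level do, the one with its own basis set? Here going from B3LYP-D3(BJ)/def2-SVP to M06-2X/def2-TZVP//B3LYP-D3(BJ)/def2-SVP, in electronic energy in the gas phase, moves the barrier, counted from the minimum at the reactant end of the path, by 0.8 kcal/mol, which counts as about the same.

Now the barriers themselves, in the same order of levels. For the passage of C6 from N9 to O2, on the geometries optimised at B3LYP-D3(BJ)/def2-SVP, the saddle point's and those of the minima on both sides, the barrier in electronic energy above the minimum at the reactant end of the path in the gas phase comes to 44.8 kcal/mol at B3LYP-D3(BJ)/def2-SVP, 43.9 kcal/mol at B3LYP/def2-SVP and 44.0 kcal/mol at M06-2X/def2-TZVP.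

What about the energy between the two ends of the path? The geometry's own level yields a -16.8 kcal/mol reaction energy in electronic energy between the minima at the two ends of the path at B3LYP-D3(BJ)/def2-SVP in the gas phase. The single points that leave out the dispersion term come to a -18.3 kcal/mol reaction energy in electronic energy between the minima at the two ends of the path at B3LYP/def2-SVP//B3LYP-D3(BJ)/def2-SVP in the gas phase. For the remaining level the computed value is a -17.6 kcal/mol reaction energy in electronic energy between the minima at the two ends of the path at M06-2X/def2-TZVP//B3LYP-D3(BJ)/def2-SVP in the gas phase.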